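Bonds to make in `O=[C:9]=[C:1](F)F.CC(C)(Cl)[C:7]#[CH:3]>>CC(C)(Cl)[C:7]1=[CH:3][C:1](F)(F)[C:9]1=O`: C1-C3 forms and C9-C7 forms. Nothing is drawn as breaking outright. C1-C9, a double bond in the ketene, drops to a single bond, and C7-C3 is drawn triple on the left and double on the right. Reading the labels off: C1 carries both fluorines, C9 the oxygen, C3 the hydrogen, and C7 the carbon with the chlorine and the two methyl groups. The carbon-oxygen double bond stays, and the product is drawn as a four-membered ring.

As drawn, from left to right, this step is a [2+2] cycloaddition of a ketene with an alkyne to a cyclobutenone.

Note to later me: the saddle point and the minima on both sides were optimised at B3LYP-D3(BJ)/def2-SVP in the gas phase. Every other level here is a single point on those same structures. So what do I want to pin down? How high is the barrier at the geometry's own level, how large is the reaction energy, and how far does each number differ at the other levels?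

Energies are given in electronic energy at B3LYP-D3(BJ)/def2-SVP in the gas phase and a barrier is counted from the separated molecules, unless something else is named. For the saddle point, the calculation gives a barrier that comes to 3.0 kcal/mol above the separated molecules, in electronic energy at B3LYP-D3(BJ)/def2-SVP in the gas phase. For the whole step it has a reaction energy that comes to -76.2 kcal/mol between the separate, relaxed molecules of the two sides, in electronic energy at B3LYP-D3(BJ)/def2-SVP in the gas phase.

Now one functional at a time, one basis set after another. Up next is B3LYP/6-31G(d). The single point there yields a barrier that comes to 8.0 kcal/mol above the separated molecules, in electronic energy at B3LYP/6-31G(d)//B3LYP-D3(BJ)/def2-SVP in the gas phase. The whole step comes out with a reaction energy that comes to -72.9 kcal/mol between the separate, relaxed molecules of the two sides, in electronic energy at B3LYP/6-31G(d)//B3LYP-D3(BJ)/def2-SVP in the gas phase. In terms of the shift, going from B3LYP-D3(BJ)/def2-SVP to B3LYP/6-31G(d)//B3LYP-D3(BJ)/def2-SVP, in electronic energy in the gas phase, raises the barrier, counted from the separated molecules, by 5.0 kcal/mol.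

Then back to the geometry's own functional name with another basis set, B3LYP-D3(BJ)/def2-TZVP. These structures now return a barrier that comes to 5.9 kcal/mol above the separated molecules, in electronic energy at B3LYP-D3(BJ)/def2-TZVP//B3LYP-D3(BJ)/def2-SVP in the gas phase. For the whole step I note a reaction energy that comes to -70.1 kcal/mol between the separate, relaxed molecules of the two sides, in electronic energy at B3LYP-D3(BJ)/def2-TZVP//B3LYP-D3(BJ)/def2-SVP in the gas phase. As a shift, going from B3LYP-D3(BJ)/def2-SVP to B3LYP-D3(BJ)/def2-TZVP//B3LYP-D3(BJ)/def2-SVP, in electronic energy in the gas phase, raises the barrier, counted from the separated molecules, by 2.9 kcal/mol.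

Two levels remain, M06-2X/6-31G(d) and M06-2X/6-311+G(d,p), taken in that order. The former yields a barrier that comes to 4.1 kcal/mol above the separated molecules, in electronic energy at M06-2X/6-31G(d)//B3LYP-D3(BJ)/def2-SVP in the gas phase. Its figure for the whole step is a reaction energy that comes to -79.2 kcal/mol between the separate, relaxed molecules of the two sides, in electronic energy at M06-2X/6-31G(d)//B3LYP-D3(BJ)/def2-SVP in the gas phase. Written as a shift, going from B3LYP-D3(BJ)/def2-SVP to M06-2X/6-31G(d)//B3LYP-D3(BJ)/def2-SVP, in electronic energy in the gas phase, raises the barrier, counted from the separated molecules, by 1.1 kcal/mol.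

The latter yields a barrier that comes to 5.9 kcal/mol above the separated molecules, in electronic energy at M06-2X/6-311+G(d,p)//B3LYP-D3(BJ)/def2-SVP in the gas phase. Its figure for the whole step is a reaction energy that comes to -74.5 kcal/mol between the separate, relaxed molecules of the two sides, in electronic energy at M06-2X/6-311+G(d,p)//B3LYP-D3(BJ)/def2-SVP in the gas phase. And the shift: going from B3LYP-D3(BJ)/def2-SVP to M06-2X/6-311+G(d,p)//B3LYP-D3(BJ)/def2-SVP, in electronic energy in the gas phase, raises the barrier, counted from the separated molecules, by 2.9 kcal/mol.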